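In `COC(=O)C[N-:5]/[N+:7](C)=[N:4]/C`, N5 carries the formal negative charge and a methylene group that leads on to the ester group. N7, the middle nitrogen, carries the formal positive charge and a methyl group. N4 is joined to N7 by the drawn double bond and carries a methyl group of its own. In `C[CH:9]=[CH2:3]`, C9 bears a methyl group and one hydrogen, while C3 is the methylene end of the double bond.

The whole step as drawn is `COC(=O)C[N-:5]/[N+:7](C)=[N:4]/C.C[CH:9]=[CH2:3]>>COC(=O)C[N:5]1[N:7](C)[N:4](C)[CH2:3][C@@H:9]1C`. The step drawn here, read from left to right, is a 1,3-dipolar cycloaddition of an azimine to an alkene.

Two bonds form in this step: N4-C3 and N5-C9. N4-N7 drops to a single bond, and C3-C9 drops to a single bond. In the product, N5 is bonded to N7, N7 to N4, N4 to C3, C3 to C9, and C9 back to N5. That chain is a ring of five atoms, three nitrogens in a row and two carbons. N5 still holds the methylene group with the ester group, N7 and N4 still hold their methyl groups, and C9 is a drawn stereocentre with its methyl group. The formal charges of N5 and N7 are gone.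

The bond orders are of Wiberg's kind, in the IAO basis and the charges are IAO charges. Barriers are counted from the complex of the two partners; unless something else is named they are given in electronic energy, in the gas phase, at B3LYP-D3(BJ)/def2-SVP. The path runs in one stage.

How far apart do N4 and C3 stand on the path, and N5 and C9? At 24% of the stretch of the path in which the bonds change the electronic energy at B3LYP-D3(BJ)/def2-SVP in the gas phase is 8.9 kcal/mol above the complex of the two partners, with N4-C3 at 2.45 Å (bond order 0.12), N5-C9 at 2.49 Å (0.11).

Where does the transition state lie? The transition state comes at 54% of the stretch of the path in which the bonds change, and judged by how far the bond changes have come, the transition state is central. Its reacting atoms N5, N7, N4, C3 and C9 form a ring of five atoms, and its shape is endo, with the methyl group on C9 as the reference group.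

How high does that transition state stand? The calculation finds a barrier of 14.6 kcal/mol in electronic energy above the complex of the two partners at B3LYP-D3(BJ)/def2-SVP in the gas phase. Beside it stands a barrier of 18.6 kcal/mol in electronic energy above the complex of the two partners at ωB97M-V/def2-TZVP//B3LYP-D3(BJ)/def2-SVP in the gas phase.

And how far apart do N4 and C3 stand past the transition state, and N5 and C9? At 75% of the stretch of the path in which the bonds change the electronic energy at B3LYP-D3(BJ)/def2-SVP in the gas phase is 6.9 kcal/mol above the complex of the two partners, with N4-C3 at 1.78 Å (bond order 0.75), N5-C9 at 1.94 Å (0.66).

The point at 75% of that stretch is not the path's end: its energy stands 33.7 kcal/mol above the minimum at the product end of the path. The whole path carries a reaction energy of -26.8 kcal/mol in electronic energy between the minima at the two ends of the path at B3LYP-D3(BJ)/def2-SVP in the gas phase.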